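`N#Cc1ccc([N:8]=[N+:2]=[N-:1])cc1.C[C:6]([N+](=O)[O-])=[CH2:7]>>C[C@@:6]1([N+](=O)[O-])[N:1]=[N:2][N:8](c2ccc(C#N)cc2)[CH2:7]1`

`C[N:8]=[N+:2]=[N-:1].C[C:6]([N+](=O)[O-])=[CH2:7]>>C[N:8]1[N:2]=[N:1][C@:6](C)([N+](=O)[O-])[CH2:7]1`

Each of the two reactions drawn here, read from left to right, is a 1,3-dipolar cycloaddition of an azide to an alkene.

Both reactions start from the same alkene and close the same kind of ring. In this alkene, C6 carries a methyl group and a nitro group, and C7 is the methylene end of the C7-C6 double bond. The second reactant in each case is an organic azide, an unbranched chain of three nitrogen atoms: N8 bears the substituent, N2 is the middle atom with a formal positive charge, and N1 is the terminal atom with a formal negative charge. Two bonds form in each reaction: N8-C7 joins the substituted azide nitrogen to the methylene end, and N1-C6 joins the terminal azide nitrogen to the carbon that holds the methyl and nitro groups. C7-C6 drops to a single bond, and N8-N2 drops to a single bond. The one group that is changed sits directly on N8, an atom that gains a bond. In the 4-cyanophenyl member it is a benzene ring joined to N8 through one ring carbon, with a cyano group on the opposite ring carbon; in the methyl member it is a methyl group joined to N8 through its carbon. Each product is a five-membered triazoline ring of N8, N2, N1, C6 and C7, in which N8 keeps its substituent, C6 keeps its methyl and nitro groups, and C7 is a ring methylene.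

Each structure is the one optimised in the gas phase, and the solvent model is laid on it by a single point; the numbers compared are electronic energies at B3LYP-D3(BJ)/def2-SVP; the zero of both barriers is the separated molecules; gaps of 1.0 kcal/mol or less are left uncalled. The 4-cyanophenyl member's barrier stands at 12.4 kcal/mol and the methyl member's at 10.1 kcal/mol in the gas phase: the methyl member has the lower one, by 2.3 kcal/mol. In a conductor-like polarizable continuum model of acetonitrile one finds a barrier of 12.6 kcal/mol for the 4-cyanophenyl member and of 10.7 kcal/mol for the methyl member, a gap of 1.9 kcal/mol with the methyl member as the lower. The change from the gas phase to the conductor-like model of acetonitrile moves the 4-cyanophenyl member's barrier by +0.2 kcal/mol and the methyl member's by +0.6 kcal/mol: the gap (the methyl member's barrier less the 4-cyanophenyl member's) goes from -2.3 kcal/mol to -1.9 kcal/mol and so moves by 0.4 kcal/mol. For the 490 pairs counted in this class, which 505 reactions make up, by size, the median move is 1.4 kcal/mol for a barrier and 0.5 kcal/mol for a gap, and eight gaps of ten move by 1.1 kcal/mol or less; counted over the 278 pairs whose gap is called in the gas phase: the same order in the conductor-like model of acetonitrile in 228, the other order in none, too close to call in 50; the count holds this pair too. If a further pair of this class is in question, the gap in the gas phase stands for the gap in the conductor-like model of acetonitrile, give or take 1.1 kcal/mol in eight cases of ten; a barrier by itself moves by 1.4 kcal/mol in the median, at least twice as far as a gap (0.5 kcal/mol); none of these numbers says how accurate the continuum model is. The gap of this pair moves by 0.4 kcal/mol, which lies within the 1.1 kcal/mol of eight in ten; the methyl member has the lower barrier in the gas phase and in the conductor-like model of acetonitrile alike: the order holds.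

How often such an estimate holds was counted on some computed cases of the class; for further cases it may hold less often.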